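I start with what is drawn. `[CH2:5]=[C:7]=O` is the parent ketene. C5 is a bare methylene end, double-bonded to C7. C7 carries one outer oxygen and nothing else. Then comes `[O:3]=[C:8]=CCl`. Here C8 is double-bonded to O3. The other neighbour of C8 is a carbon with one hydrogen and the chlorine. The chlorine therefore sits next to a reacting atom and on none of them. Each molecule has a central carbon with two double bonds. Those central carbons are C7 and C8.

The step drawn here, read from left to right, is a [2+2] cycloaddition of two ketenes to a 4-alkylidene beta-lactone (the diketene type).

Now I count what must change. Two bonds form: C5-C8 and C7-O3. C5-C7 drops to a single bond. C8-O3 drops to a single bond. The parent ketene offers its carbon-carbon double bond. The chloroketene offers its carbon-oxygen double bond. The drawn product holds a ring of four atoms. I walk round it: C7, C5, C8, O3, and back to C7. The outer oxygen stays on C7. The carbon with the chlorine stays outside the ring, double-bonded to C8. That settles the atoms.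

What should happen, going by the structures alone? The forecaster reasoned that each ketene would have a nucleophilic end carbon and an electrophilic central carbon. It reasoned that the chlorine would make C8 the better electrophile of the two central carbons. It expected the unsubstituted C5 to be the better nucleophile. So the path should begin with C5 reaching toward C8. The forecaster pictured negative charge on O3 and positive character at C7 at that stage. Only after that would O3 swing round to close onto C7. The ring closure would come as a second phase behind the single saddle. The forecaster concluded that the path would run in two stages with C5-C8 changing first. It inferred that the C5-C8 distance would dominate the transition state. The forecaster judged that this transition state would sit midway between reactant and product. The forecaster argued that the step would be demanding. It thought the separated charge would be only partly stabilised. It expected the chlorine to help somewhat. It assumed that no strong donor would lower the cost further. It guessed a value for the barrier from the complex on that reasoning.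

Now I turn to the calculation and walk the path from the reactant end. The level is B3LYP-D3(BJ)/def2-SVP in the gas phase and the energies are given in electronic energy, unless something else is named; a barrier is counted from the complex of the two partners. Bond orders are Wiberg bond orders in the IAO basis.

I watch two gaps: C5 to C8, and C7 to O3. I pick a point on the way up and look at both. In the calculation, at 24% of the stretch of the path in which the bonds change the electronic energy at B3LYP-D3(BJ)/def2-SVP in the gas phase is 12.3 kcal/mol above the complex of the two partners, with C5-C8 at 2.00 Å (bond order 0.34), C7-O3 at 2.77 Å (0.05).

Next question. Where does the transition state lie? The transition state comes at 48% of the stretch of the path in which the bonds change. How high is it? The climb comes out as a barrier in electronic energy above the complex of the two partners at B3LYP-D3(BJ)/def2-SVP in the gas phase that comes to 16.9 kcal/mol. Beside it I place a barrier in electronic energy above the complex of the two partners at ωB97M-V/def2-TZVP//B3LYP-D3(BJ)/def2-SVP in the gas phase that comes to 16.7 kcal/mol. On the height, the blind forecast of 28.0 kcal/mol for the barrier in electronic energy above the complex of the two partners at B3LYP-D3(BJ)/def2-SVP in the gas phase came out 11.1 kcal/mol too high. For the place of the saddle, the blind forecast that the transition state would be central holds: judged by how far the bond changes have come, the transition state is central.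

I step just past the saddle and read both gaps again. At 50% of the stretch of the path in which the bonds change the electronic energy at B3LYP-D3(BJ)/def2-SVP in the gas phase is 16.8 kcal/mol above the complex of the two partners, with C5-C8 at 1.61 Å (bond order 0.77), C7-O3 at 2.37 Å (0.17). At 50% of that stretch the path is not yet at its end: the energy there lies 46.0 kcal/mol above the minimum at the product end of the path. The step as a whole has a -29.2 kcal/mol reaction energy in electronic energy between the minima at the two ends of the path at B3LYP-D3(BJ)/def2-SVP in the gas phase.

Do C5-C8 and C7-O3 change together or one after the other? C5-C8 is half changed at 33% of the stretch of the path in which the bonds change, and C7-O3 is half changed at 72% of that stretch. The blind forecast that C5-C8 would change before C7-O3 along the path holds: along the path C7-O3 lags behind C5-C8. And the shape of the path? The forecast that the path would run in two stages does not hold: along the path the bonds change in one stage.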